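Here is the step on the board: `COC(=O)C[N+:8](=[CH2:6])[O-:3].[CH2:5]=[CH2:7]>>COC(=O)C[N:8]1[CH2:6][CH2:5][CH2:7][O:3]1`. What sits on the reacting atoms? C6 is a bare methylene end bonded to N8, and O3 hangs on the same nitrogen with a formal negative charge. N8 carries the formal positive charge and a methylene that leads to the ester group. C5 and C7 are the two ends of ethylene, with hydrogens alone.

The step drawn here, read from left to right, is a 1,3-dipolar cycloaddition of a nitrone to an alkene.

Now read across the arrow. C6-C5 forms and O3-C7 forms, and a ring of five atoms closes. C6-N8 drops to a single bond, and so does C5-C7.

What might you forecast from the drawing alone? The forecaster expected a strong release of energy because two pi bonds are traded for two sigma bonds. It reasoned that the lost delocalization of the dipole should take some of this back. It thought the unsubstituted nitrone carbon and ethylene should make a reactive pair. It reasoned that the ester group should pull only inductively and change little. It argued that the barrier should come mainly from distorting the two partners.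

So how high is the saddle point? The convention comes first: unless something else is named, an energy here is an electronic energy at ωB97M-V/def2-TZVP on geometries from B3LYP-D3(BJ)/def2-SVP in the gas phase and a barrier is counted from the separated molecules. The climb comes out as a barrier of 11.1 kcal/mol above the separated molecules, in electronic energy at ωB97M-V/def2-TZVP//B3LYP-D3(BJ)/def2-SVP in the gas phase. The blind forecast of 14.0 kcal/mol for the barrier in electronic energy above the separated molecules at ωB97M-V/def2-TZVP//B3LYP-D3(BJ)/def2-SVP in the gas phase came out 2.9 kcal/mol too high.

That is one number among several for the same saddle point. Next on the ladder comes a barrier of 13.0 kcal/mol above the separated molecules, in electronic energy with zero-point energy at ωB97M-V/def2-TZVP//B3LYP-D3(BJ)/def2-SVP in the gas phase. Then you reach a barrier of 12.0 kcal/mol above the separated molecules, in enthalpy at ωB97M-V/def2-TZVP//B3LYP-D3(BJ)/def2-SVP in the gas phase. The following rung holds a barrier of 24.0 kcal/mol above the separated molecules, in free energy (harmonic, 1 atm) at ωB97M-V/def2-TZVP//B3LYP-D3(BJ)/def2-SVP in the gas phase.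

What about the soft vibrations? The treatment of low modes after Grimme gives each vibration an entropy between that of a harmonic oscillator and that of a free rotor, closer to the rotor the softer the vibration, while zero-point energy and enthalpy stay harmonic. That treatment brings a barrier of 24.3 kcal/mol above the separated molecules, in free energy (low modes after Grimme, 1 atm) at ωB97M-V/def2-TZVP//B3LYP-D3(BJ)/def2-SVP in the gas phase. Switching the standard state brings a barrier of 22.1 kcal/mol above the separated molecules, in free energy (harmonic, 1 M) at ωB97M-V/def2-TZVP//B3LYP-D3(BJ)/def2-SVP in the gas phase. Both changes at once bring a barrier of 22.4 kcal/mol above the separated molecules, in free energy (low modes after Grimme, 1 M) at ωB97M-V/def2-TZVP//B3LYP-D3(BJ)/def2-SVP in the gas phase.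

So far every count began at the separated molecules. Where else can you start? The two partners also form a complex, and that start gives a barrier of 13.7 kcal/mol above the complex of the two partners, in electronic energy at ωB97M-V/def2-TZVP//B3LYP-D3(BJ)/def2-SVP in the gas phase. The same start also gives a barrier of 17.4 kcal/mol above the complex of the two partners, in free energy (harmonic, 1 atm) at ωB97M-V/def2-TZVP//B3LYP-D3(BJ)/def2-SVP in the gas phase.

Where does the step lead? The ring closes with a -36.7 kcal/mol reaction energy between the separate, relaxed molecules of the two sides, in electronic energy at ωB97M-V/def2-TZVP//B3LYP-D3(BJ)/def2-SVP in the gas phase. The blind forecast of -37.0 kcal/mol for the reaction energy in electronic energy between the separate, relaxed molecules of the two sides at ωB97M-V/def2-TZVP//B3LYP-D3(BJ)/def2-SVP in the gas phase came out 0.3 kcal/mol too low, which counts as a hit. The path has a -34.4 kcal/mol reaction energy between the minima at the two ends of the path, in electronic energy at ωB97M-V/def2-TZVP//B3LYP-D3(BJ)/def2-SVP in the gas phase.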